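What did the forecaster have in hand? Only the drawn structures, the list of bonds that change, and the question. It had no energy, no distance, no bond order. The reactant is `CCCC=O`, labelled `C[CH2:8][CH2:9][CH:3]=O`, and it goes to `C[CH3:8]` and `[CH2:9]=[C:3]=O`. In the drawing C8-C9 breaks, C9-H9 breaks and C3-H3 breaks. In their place C8-H9 forms and C9-H3 forms. Three bonds break and two form in a single step.

The forecaster reasoned that all these motions would have to be coupled in one tight transition structure. It reasoned that the migrating hydrogens would pass through small angles with poor orbital alignment. The forecaster argued that such a passage should cost a great deal of energy, and it thought that the formation of the ketene would add to the climb. For the geometry, the forecaster assumed that the carbon-carbon bond would have to be stretched past a normal single bond ahead of any transfer of H9. It pictured H9 midway in its transfer, so the bond it leaves should be moderately elongated. The forecaster judged that the products would lie above the reactant and that the hydrogen transfers would still be incomplete, and it concluded that the transition state should be central.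

What has to be known at the outset is where the carbon skeleton stands at the saddle point. The starting geometry has C8-C9 at 1.53 Å at the reactant end of the path, and the optimised saddle point has C8-C9 at 2.54 Å at the transition state. On this distance, the forecast of 2.15 Å for C8-C9 is 0.39 Å shorter than the calculated value.

Where, then, is H9? It begins with C9-H9 at 1.11 Å at the reactant end of the path, and the saddle point places C9-H9 at 1.53 Å at the transition state. The forecast of 1.40 Å for C9-H9 is 0.13 Å shorter than the calculated value and counts as a hit. Its new partner is already close, with C8-H9 at 1.16 Å, against C8-H9 at 1.10 Å at the product end of the path.

And the other hydrogen, H3? The saddle point geometry shows C3-H3 at 1.18 Å at the transition state and C9-H3 at 1.79 Å.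

Distances alone do not say how far a bond has changed, and a second measure is needed. A word on that measure: the bond orders are of Wiberg's kind, in the IAO basis and the charges are IAO charges, at B3LYP-D3(BJ)/def2-SVP. By this measure, C8-C9 has covered 82% of the way to its product bond order at the transition state, and C9-H9 has covered 76% of the way to its product bond order. For the bond that caps the ethyl fragment, C8-H9 has covered 75% of the way to its product bond order. By both distance and bond order, H9 is further along in its transfer than the midway position the forecaster pictured. The shift of H3 reads differently: C3-H3 has covered 23% of the way to its product bond order, and C9-H3 has covered 17% of the way to its product bond order. Over the whole set, the several forming and breaking bonds have made 55% of their change in bond order on average. As to where that puts the saddle point on the path, the blind forecast that the transition state would be central holds: the saddle point is central.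

How high is the climb? A convention is needed for that: unless something else is named, an energy here is an electronic energy at ωB97M-V/def2-TZVP on geometries from B3LYP-D3(BJ)/def2-SVP in the gas phase, and a barrier is counted from the minimum at the reactant end of the path. The calculation finds a reaction energy in electronic energy between the minima at the two ends of the path at ωB97M-V/def2-TZVP//B3LYP-D3(BJ)/def2-SVP in the gas phase that comes to 18.9 kcal/mol. Does the barrier depend on the functional? On the fixed geometries there is a barrier in electronic energy above the minimum at the reactant end of the path at B3LYP-D3(BJ)/def2-SVP in the gas phase that comes to 89.4 kcal/mol. A second functional yields a barrier in electronic energy above the minimum at the reactant end of the path at M06-2X/def2-TZVP//B3LYP-D3(BJ)/def2-SVP in the gas phase that comes to 94.4 kcal/mol. The third result is a barrier in electronic energy above the minimum at the reactant end of the path at ωB97M-V/def2-TZVP//B3LYP-D3(BJ)/def2-SVP in the gas phase that comes to 92.9 kcal/mol. Against this value, the blind forecast of 88.0 kcal/mol for the barrier in electronic energy above the minimum at the reactant end of the path at ωB97M-V/def2-TZVP//B3LYP-D3(BJ)/def2-SVP in the gas phase lies 4.9 kcal/mol under the calculated value.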